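Start at the reactant end of the path, where no bond has begun to change and the two partners have no bond between them yet: `N#CC[N:4]=[N+:8]=[N-:6].COC[C:5]#[C:7]C>>COC[c:5]1[n:6][n:8][n:4](CC#N)[c:7]1C`. As drawn, from left to right, this step is a 1,3-dipolar cycloaddition of an azide to an alkyne.

Left partner first. The azide is a chain of three nitrogens, N4, N8 and N6. As drawn, N4 is doubly bonded to N8 and carries no formal charge, N8 carries the formal plus, and N6, at the open end of the chain, carries the formal minus. N4 holds the one substituent of the azide, a cyanomethyl group: a methylene carbon bearing a cyano group. N8 and N6 bear no groups at all.

The right partner is the alkyne, with C5 and C7 joined by the triple bond. Neither carbon holds a hydrogen. C5 bears a methoxymethyl group: a methylene carbon, then the ether oxygen, then a methyl group. C7 bears a plain methyl group.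

Now the bonds. Two new bonds form, N4-C7 and N6-C5. So each end of the azide chain takes one alkyne carbon, and the drawing pairs the substituted nitrogen N4 with the methyl-bearing carbon C7, and the bare N6 with C5, the carbon that has the methoxymethyl group. Nothing breaks outright: no atom leaves, and the product holds every atom of both partners. Three existing bonds stay in place and go down in bond order: N4-N8, N8-N6 and C7-C5. As drawn, the triple bond C7-C5 and the two double bonds N4-N8 and N8-N6 all end up as bonds of the product's ring.

Along the path the reacting atoms N4, N8, N6, C5 and C7 pass through a saddle point, and there they form a ring of five atoms. In the product the ring runs N4, N8, N6, C5, C7 and back to N4. Its substituents are the ones the partners brought in: the cyanomethyl group on N4, the methoxymethyl group on C5, the methyl group on C7. The methyl group and the cyanomethyl group stand on neighbouring ring atoms, joined by the new bond N4-C7. N6 and N8 stay free of substituents.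

Energies are electronic, at B3LYP-D3(BJ)/def2-SVP in the gas phase, counted from the complex of the two partners; how far a bond has come means the share made of its change in Wiberg bond order between the path's two ends. The barrier comes to 18.2 kcal/mol, the reaction energy to -70.4 kcal/mol. At the saddle point N4-C7 measures 2.28 Å (bond order 0.23) and N6-C5 measures 2.14 Å (bond order 0.30). There the two forming bonds have come 21% of their way on the mean; in its class, 145 steps computed alike, the median is 22% and eight of ten lie between 21% and 24%: this step lies at the lower edge of that span. Cut in two at their median reaction energy, -66.6 kcal/mol, these steps part so: the more downhill half has its saddle points at a median of 21%, the other half at 22%: in this class the two halves do not part clearly; this step is of the more downhill half. The 87 classes computed alike, cut in three by their median reaction energies: in the most downhill third (-107.9 kcal/mol to -31.5 kcal/mol) the classes' saddle points lie at a median of 27%, in the middle third at 39%, in the third at the uphill end (-9.5 kcal/mol to +39.7 kcal/mol) at 51%; this step's class, at -66.6 kcal/mol, is of the first third; for related steps textbooks know this direction, the more downhill the earlier the saddle point, as the Hammond postulate.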